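Exam question: describe how the reaction drawn below runs from the reactant end of its path to the product end, stating where the transition state lies and how the changing bonds relate to each other along the way.

At the reactant end of the path stand the alkyne `CCOC[C:3]#[CH:8]` and the sulfenic acid `C[S:5][OH:2]`. The whole reaction as drawn is `CCOC[C:3]#[CH:8].C[S:5][OH:2]>>CCOC[C:3](=[CH2:8])[S@@:5](C)=[O:2]`. As drawn, from left to right, this step is a syn addition of a sulfenic acid to an alkyne over five centres, giving the vinyl sulfoxide.

The structures say which atoms are involved. In the alkyne, C3 and C8 are joined by a triple bond. C8 is the terminal carbon and carries one hydrogen, and C3 carries the chain with the ether oxygen. In the sulfenic acid, S5 carries a methyl group and is bonded to O2, and O2 carries H2. On the right-hand side of the drawing, the former H2 stands on C8 and S5 stands on C3. O2 remains on S5, now joined to it by a double bond, and C8-C3 is drawn double. C8 thus carries two hydrogens, and S5 carries the methyl group, O2 and C3. So two bonds form, C8-H2 and C3-S5, and one breaks, O2-H2.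

Numbers enter from here on. Throughout, energies are given in electronic energy at B3LYP-D3(BJ)/def2-SVP in the gas phase, unless something else is named, and a barrier is counted from the complex of the two partners. In addition, bond orders are Wiberg bond orders in the IAO basis. The bonds to look at are C8-H2, C3-S5 and O2-H2. In the calculation, 3% into the stretch of the path in which the bonds change, the electronic energy at B3LYP-D3(BJ)/def2-SVP in the gas phase stands at 4.8 kcal/mol above the complex of the two partners; C8-H2 is 1.89 Å long (bond order 0.07), C3-S5 is 2.82 Å long (0.07), O2-H2 is 0.99 Å long (0.79).

Where does the transition state lie? The transition state comes at 51% of the stretch of the path in which the bonds change. Judged by how far the bond changes have come at the transition state, 41% on average (under 40% early, over 60% late), the transition state is central; the per cent of the stretch says where it lies on the way, which is another measure. The calculation gives a 14.5 kcal/mol barrier in electronic energy above the complex of the two partners at B3LYP-D3(BJ)/def2-SVP in the gas phase. Beside it stands an 18.0 kcal/mol barrier in electronic energy above the complex of the two partners at ωB97M-V/def2-TZVP//B3LYP-D3(BJ)/def2-SVP in the gas phase.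

H2 is the atom that passes from one partner to the other, which brings up its two bonds. Do O2-H2 and C8-H2 change together, or one after the other? Along the path O2-H2 and C8-H2 change together. O2-H2 and C8-H2 are about equally far along at the transition state. Along the path the bonds change in one stage. As for the carbon-sulfur bond, C3-S5 reaches half of its change at 54% of the stretch of the path in which the bonds change.

The next atoms to look at are H2, on its way from O2 to C8, and S5, facing C3. Next, 50% into the stretch of the path in which the bonds change, the electronic energy at B3LYP-D3(BJ)/def2-SVP in the gas phase stands at 14.4 kcal/mol above the complex of the two partners; C8-H2 is 1.48 Å long (bond order 0.32), C3-S5 is 2.38 Å long (0.35), O2-H2 is 1.13 Å long (0.55). At 50% of that stretch the path is not yet at its end: the energy there lies 33.3 kcal/mol above the minimum at the product end of the path. The step has a reaction energy in electronic energy between the minima at the two ends of the path at B3LYP-D3(BJ)/def2-SVP in the gas phase that comes to -18.9 kcal/mol. A basis as small as def2-SVP describes oxidised sulfur poorly. This step's reaction energy is better taken from ωB97M-V/def2-TZVP, which on the same geometries gives -25.9 kcal/mol.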